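The structures as drawn, `CC(=O)/[CH:2]=[CH:3]/[CH:7]=[CH:5]/COC[CH:4]=[CH2:6]>>CC(=O)[C@@H:2]1[CH2:6][C@H:4]2COC[C@@H:5]2[CH:7]=[CH:3]1`, place an acetyl group on C2, at one end of the conjugated chain of C2, C3, C7 and C5. C5, at the far end of that chain, bears a methylene group, and this runs through the ether oxygen and a second methylene group to C4. C4 is doubly bonded to the terminal carbon C6. C5-C4 and C2-C6 form; C7-C3 rises to a double bond, while C5-C7, C3-C2 and C4-C6 drop to single bonds. The product as drawn holds a six-membered ring of carbons fused to a five-membered ring containing the ether oxygen.

The step drawn here, read from left to right, is an intramolecular Diels-Alder reaction.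

The transition state considered in this case has a trans ring fusion. From the structures, a trans fusion of the two rings should be costly. The forecaster reasoned that the short tether would span the gap between C5 and C4 only uncomfortably in this mode. It expected the forming C5-C4 bond to be twisted away from the ideal approach. The forecaster judged that the ketone on C2 would offer little electronic activation to an unactivated terminal alkene. The forecaster reasoned that turning two pi bonds into two sigma bonds would be strongly exothermic, and that the trans fusion and the lost conjugation of the ketone with the diene would eat into that gain.

The setting, unless another is named: electronic energy, ωB97M-V/def2-TZVP//B3LYP-D3(BJ)/def2-SVP, the gas phase, with a barrier measured from the reactant at its lowest located minimum. The calculation gives a 26.1 kcal/mol barrier at ωB97M-V/def2-TZVP//B3LYP-D3(BJ)/def2-SVP in the gas phase, in electronic energy, above the reactant at its lowest located minimum. As for the height of the saddle point, the blind forecast of 27.0 kcal/mol for the barrier in electronic energy above the reactant at its lowest located minimum at ωB97M-V/def2-TZVP//B3LYP-D3(BJ)/def2-SVP in the gas phase was 0.9 kcal/mol too high, which counts as a hit.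

That figure is one of several for the same saddle point. Next comes a 26.8 kcal/mol barrier at ωB97M-V/def2-TZVP//B3LYP-D3(BJ)/def2-SVP in the gas phase, in electronic energy with zero-point energy, above the reactant at its lowest located minimum. Beside it stands a 25.6 kcal/mol barrier at ωB97M-V/def2-TZVP//B3LYP-D3(BJ)/def2-SVP in the gas phase, in enthalpy, above the reactant at its lowest located minimum. The free energy of activation is the difference in Gibbs free energy between the saddle point and the reactant. For this quantity the calculation arrives at a 29.5 kcal/mol barrier at ωB97M-V/def2-TZVP//B3LYP-D3(BJ)/def2-SVP in the gas phase, in free energy (harmonic, 1 M), above the reactant at its lowest located minimum. The treatment of low modes enters with a 28.6 kcal/mol barrier at ωB97M-V/def2-TZVP//B3LYP-D3(BJ)/def2-SVP in the gas phase, in free energy (low modes after Grimme, 1 M), above the reactant at its lowest located minimum.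

The geometries can also stay fixed while the method of the energy changes. With the saddle point and the minima on both sides kept as optimised at B3LYP-D3(BJ)/def2-SVP, the barrier in electronic energy above the reactant at its lowest located minimum in the gas phase comes to 22.3 kcal/mol at B3LYP-D3(BJ)/def2-SVP, 24.1 kcal/mol at M06-2X/6-31G(d), 20.6 kcal/mol at PBE0-D3(BJ)/def2-TZVP, 27.1 kcal/mol at ωB97X-D/def2-TZVP and 26.1 kcal/mol at ωB97M-V/def2-TZVP.

A continuum solvent model comes last. Going from the gas phase to the SMD (solvation model based on density) continuum model of acetonitrile at B3LYP-D3(BJ)/def2-SVP, in electronic energy, moves the barrier, counted from the reactant at its lowest located minimum, by 0.3 kcal/mol: the two values count as about the same.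

The path closes with a -34.3 kcal/mol reaction energy at ωB97M-V/def2-TZVP//B3LYP-D3(BJ)/def2-SVP in the gas phase, in electronic energy, between the minima at the two ends of the path. The blind forecast of -30.0 kcal/mol for the reaction energy in electronic energy between the reactant and the product, each at its lowest located minimum at ωB97M-V/def2-TZVP//B3LYP-D3(BJ)/def2-SVP in the gas phase was 3.3 kcal/mol too high.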